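Question: for the step `N[C:1](=[O:9])[CH2:2]N1CC1>>N[C-:1]=[O+:9][CH2:2]N1CC1`, how high is the barrier, how long are the two changing bonds at the saddle point, and where does the transition state stand between the two sides?

The forecaster could see the drawn structures, the list of bonds that change, the level and the medium; no number of the calculation was available to it. The drawings give this. The reactant `N[C:1](=[O:9])[CH2:2]N1CC1` is a primary amide whose carbonyl carbon C1 carries an amino group, the oxygen O9 and the methylene carbon C2. C2 in turn is bonded to the nitrogen of a three-membered ring. In the product `N[C-:1]=[O+:9][CH2:2]N1CC1` the methylene carbon sits on oxygen. C1-C2 breaks and O9-C2 forms. C1 is then drawn with a negative formal charge and only two neighbours, and O9 with a positive one. The three reacting atoms form a ring of three at the transition state.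

The forecaster reasoned that the product gives up an ordinary amide carbonyl for a divalent carbon. It thought that this carbon would be supported only by its amino and alkoxy neighbours. The forecaster concluded that the product should lie high above the reactant. It expected the barrier to consist mainly of that reaction energy, with an added cost for the three-centre arrangement. The forecaster argued that the nitrogen on C2 could lend some density to the migrating carbon, and it held that this would not make the step easy. On position, the forecaster inferred that a saddle point before so costly a product should look like that product. It therefore pictured C2 as largely detached from C1 and expected the contact to O9 to be close to a long single bond.

Now the geometry. The calculation gives C1-C2 at 1.54 Å in the reactant as the data set optimised it and O9-C2 at 1.43 Å in the product as the data set optimised it. At the saddle point it gives lengths of 1.88 Å for O9-C2 and 1.96 Å for C1-C2 at the transition state, with a single imaginary frequency of 696i cm-1.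

For what these distances mean in bonding terms, bond orders are Wiberg bond orders in the IAO basis and charges are IAO charges, at B3LYP-D3(BJ)/def2-SVP on the data set's geometries. The calculation gives O9-C2 with a bond order of 0.42 at the transition state and C1-C2 with a bond order of 0.42, beside C1-O9 with a bond order of 1.40. On how far each has come: O9-C2 stands at 40% of its change in bond order, and C1-C2 stands at 56% of its change in bond order. For the pair, on average the two forming and breaking bonds stand at 48% of their change in bond order. The charges on the three ring atoms can be set side by side. The calculation gives C1 with a charge of 0.43 e in the reactant as the data set optimised it and C1 with a charge of 0.08 e at the transition state. For the methylene carbon it gives C2 with a charge of -0.19 e in the reactant as the data set optimised it and C2 with a charge of 0.02 e at the transition state. For the oxygen it gives O9 with a charge of -0.50 e in the reactant as the data set optimised it and O9 with a charge of -0.45 e at the transition state.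

The question of height comes next, and here energies are given in electronic energy at B97-D3/def2-mSVP in the gas phase, unless something else is named, and a barrier is counted from the reactant as the data set optimised it. The energies at B97-D3/def2-mSVP are those of the data set of Grambow, Pattanaik and Green; the set checked that the motion of the imaginary mode fits the bonds that change and reports no path followed down from the saddle point; bond orders, charges and any energy named at B3LYP-D3(BJ)/def2-SVP are ours, on the data set's geometries. The calculation gives a barrier of 99.7 kcal/mol in electronic energy at B97-D3/def2-mSVP in the gas phase (above the reactant as the data set optimised it). The two sides are separated by a reaction energy of 52.0 kcal/mol in electronic energy at B97-D3/def2-mSVP in the gas phase (between the two sides as the data set optimised them). For the way back the calculation gives a reverse barrier of 47.7 kcal/mol in electronic energy at B97-D3/def2-mSVP in the gas phase (above the product as the data set optimised it). On the same geometries the calculation also gives a barrier of 105.8 kcal/mol in electronic energy at B3LYP-D3(BJ)/def2-SVP//B97-D3/def2-mSVP in the gas phase (above the reactant as the data set optimised it).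

The verdicts, item by item. On the forming bond: the blind forecast of 1.82 Å for O9-C2 at the transition state came out 0.06 Å too short, which counts as a hit. On the breaking bond: the forecast of 1.98 Å for C1-C2 came out 0.02 Å too long, which counts as a hit. On the position of the saddle point: the blind forecast that the transition state would be late does not hold: this is a central transition state. On the height: the blind forecast of 66.0 kcal/mol for the barrier in electronic energy at B97-D3/def2-mSVP in the gas phase (above the reactant as the data set optimised it) came out 33.7 kcal/mol too low.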